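Two bonds have to be made in `Cl[C:4]1=[CH:7]CC[CH:1]=[CH:3]1.COC(=O)[C:2]#[C:5]C>>COC(=O)[C:2]1=[C:5](C)[C@H:7]2CC[C@@H:1]1[CH:3]=[C:4]2Cl`: C7-C5 and C1-C2. Of the bonds already present, none is broken entirely. C7-C4 and C3-C1 drop to a single bond, C4-C3 rises to a double bond, and C5-C2 drops from a triple to a double bond. The chlorine stands on C4, the ester group on C2 and the methyl group on C5. C7 and C1 belong to one six-membered ring and are linked on one side through two methylene groups, so C5 and C2 end up as a bridge across that ring. The step drawn here, read from left to right, is a Diels-Alder reaction with an alkyne as the dienophile. Turning an acyl group about its bond to the alkyne carbon can give more than one saddle point, and only one of them is given here, so its barrier is not shown to be the lowest; in a check of twelve reactions of ester and ketone alkynes (b3lyp-d3bj with def2-svp, three starts each, one group turned) two or three were found, the next about as high as the lowest on ten. The saddle point and the minima on both sides were optimised at B3LYP-D3(BJ)/def2-SVP in gas phase, and at the saddle point the reacting atoms C1, C3, C4, C7, C5 and C2 form a ring of six atoms. Every other level named below is a single point on those structures. How high is the barrier of this step, how much energy lies between its two sides, and how far do these numbers differ from one level to another? From here on, unless the sentence names something else, read every energy as electronic energy at B3LYP-D3(BJ)/def2-SVP in the gas phase and every barrier as measured from the separated molecules. On the optimised structures themselves, the calculation yields a barrier that comes to 13.2 kcal/mol in electronic energy above the separated molecules at B3LYP-D3(BJ)/def2-SVP in the gas phase. For the whole step it finds a -56.7 kcal/mol reaction energy in electronic energy between the separate, relaxed molecules of the two sides at B3LYP-D3(BJ)/def2-SVP in the gas phase. The basis set is the first thing to change, with the functional held. A single point on these structures then returns a barrier that comes to 16.9 kcal/mol in electronic energy above the separated molecules at B3LYP-D3(BJ)/def2-TZVP//B3LYP-D3(BJ)/def2-SVP in the gas phase, paired with a -48.0 kcal/mol reaction energy in electronic energy between the separate, relaxed molecules of the two sides at B3LYP-D3(BJ)/def2-TZVP//B3LYP-D3(BJ)/def2-SVP in the gas phase. With B3LYP-D3(BJ)/def2-SVP as the reference, B3LYP-D3(BJ)/def2-TZVP//B3LYP-D3(BJ)/def2-SVP gives a barrier, counted from the separated molecules, that is 3.7 kcal/mol higher, in electronic energy in the gas phase. A second functional comes next, taken through the same two basis sets. Its first single point delivers a barrier that comes to 11.9 kcal/mol in electronic energy above the separated molecules at PBE0-D3(BJ)/def2-SVP//B3LYP-D3(BJ)/def2-SVP in the gas phase, paired with a -66.7 kcal/mol reaction energy in electronic energy between the separate, relaxed molecules of the two sides at PBE0-D3(BJ)/def2-SVP//B3LYP-D3(BJ)/def2-SVP in the gas phase. With B3LYP-D3(BJ)/def2-SVP as the reference, PBE0-D3(BJ)/def2-SVP//B3LYP-D3(BJ)/def2-SVP gives a barrier, counted from the separated molecules, that is 1.3 kcal/mol lower, in electronic energy in the gas phase. Its second single point yields a barrier that comes to 14.6 kcal/mol in electronic energy above the separated molecules at PBE0-D3(BJ)/def2-TZVP//B3LYP-D3(BJ)/def2-SVP in the gas phase, paired with a -59.5 kcal/mol reaction energy in electronic energy between the separate, relaxed molecules of the two sides at PBE0-D3(BJ)/def2-TZVP//B3LYP-D3(BJ)/def2-SVP in the gas phase. With B3LYP-D3(BJ)/def2-SVP as the reference, PBE0-D3(BJ)/def2-TZVP//B3LYP-D3(BJ)/def2-SVP gives a barrier, counted from the separated molecules, that is 1.4 kcal/mol higher, in electronic energy in the gas phase. A third functional stands with one basis set only. This last single point returns a barrier that comes to 20.1 kcal/mol in electronic energy above the separated molecules at M06-2X/def2-TZVP//B3LYP-D3(BJ)/def2-SVP in the gas phase, paired with a -51.1 kcal/mol reaction energy in electronic energy between the separate, relaxed molecules of the two sides at M06-2X/def2-TZVP//B3LYP-D3(BJ)/def2-SVP in the gas phase. With B3LYP-D3(BJ)/def2-SVP as the reference, M06-2X/def2-TZVP//B3LYP-D3(BJ)/def2-SVP gives a barrier, counted from the separated molecules, that is 6.9 kcal/mol higher, in electronic energy in the gas phase.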